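`[H]/[N:9]=[C:3](/C)[C:7](=[O:4])[NH:6]O`

Start with the bonds. N6-N9 forms. N6-C7 breaks. That is the whole of what is made and broken in `[H]/[N:9]=[C:3](/C)[C:7](=[O:4])[NH:6]O>>C[C:3]([NH:9][NH:6]O)=[C:7]=[O:4]`.

Let me read the reactant, `[H]/[N:9]=[C:3](/C)[C:7](=[O:4])[NH:6]O`. C3 carries a methyl group and a double bond to N9, which holds one hydrogen. C3 is also joined to the carbonyl carbon C7. C7 is double-bonded to O4 and single-bonded to N6. N6 bears a hydrogen and a hydroxyl group.

Now the product, `C[C:3]([NH:9][NH:6]O)=[C:7]=[O:4]`. N6 has left C7 and sits on N9, still with its hydroxyl group. C3-N9 drops to a single bond. C7-C3 rises to a double bond. C7 keeps O4 and is now bonded to only two atoms, C3 and O4.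

So N6 moves from C7 across to N9. Which atoms take part? N6, C7, C3, N9. I count four. At the saddle point the reacting atoms form a ring of four atoms.

The saddle point and the minima on both sides of it were optimised at B3LYP-D3(BJ)/def2-SVP in the gas phase. Every other level is a single point on those geometries.

What is open? How high is the barrier at the geometry's own level? What does each of the other levels give for the same climb? How much does the dispersion term move it? And what separates the two end minima in energy?

I need a convention now: energies are given in electronic energy at B3LYP-D3(BJ)/def2-SVP in the gas phase, unless something else is named, and a barrier is counted from the minimum at the reactant end of the path.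

Barriers come before anything else. The calculation gives the following: with the saddle point and the minima on both sides kept as optimised at B3LYP-D3(BJ)/def2-SVP, the barrier in electronic energy above the minimum at the reactant end of the path in the gas phase comes to 77.8 kcal/mol at B3LYP-D3(BJ)/def2-SVP, 77.8 kcal/mol at B3LYP/def2-SVP, 82.2 kcal/mol at M06-2X/def2-TZVP and 80.9 kcal/mol at ωB97M-V/def2-TZVP.

Next, the reaction energies, taken one level at a time. At the geometry's own level the calculation gives a 41.5 kcal/mol reaction energy in electronic energy between the minima at the two ends of the path at B3LYP-D3(BJ)/def2-SVP in the gas phase. With the dispersion term left out it gives a 41.1 kcal/mol reaction energy in electronic energy between the minima at the two ends of the path at B3LYP/def2-SVP//B3LYP-D3(BJ)/def2-SVP in the gas phase. The third level yields a 40.9 kcal/mol reaction energy in electronic energy between the minima at the two ends of the path at M06-2X/def2-TZVP//B3LYP-D3(BJ)/def2-SVP in the gas phase. The fourth yields a 41.3 kcal/mol reaction energy in electronic energy between the minima at the two ends of the path at ωB97M-V/def2-TZVP//B3LYP-D3(BJ)/def2-SVP in the gas phase.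

Now the shifts of the barrier, in the same order of levels. On the dispersion term, at B3LYP-D3(BJ)/def2-SVP, in electronic energy, the D3(BJ) dispersion term moves the barrier, counted from the minimum at the reactant end of the path, by 0.1 kcal/mol, which counts as about the same. Then the third level: set against B3LYP-D3(BJ)/def2-SVP, M06-2X/def2-TZVP//B3LYP-D3(BJ)/def2-SVP raises the barrier, counted from the minimum at the reactant end of the path, by 4.4 kcal/mol, both in electronic energy in the gas phase. And the fourth: set against B3LYP-D3(BJ)/def2-SVP, ωB97M-V/def2-TZVP//B3LYP-D3(BJ)/def2-SVP raises the barrier, counted from the minimum at the reactant end of the path, by 3.1 kcal/mol, both in electronic energy in the gas phase.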